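`C=[C:6](O)[C:2](=C)/[C:1](O)=[N:3]/N`

Student: If the group on C6 moves from carbon to nitrogen in one step, what does the molecule look like on the way?

Let us start at the reactant end of the path, with every bond as it is drawn. The reactant is `C=[C:6](O)[C:2](=C)/[C:1](O)=[N:3]/N`. C6 carries a hydroxyl group and a terminal methylene group, and it is bonded to C2. C2 carries a methylene group of its own and is bonded to C1. C1 carries a hydroxyl group and is doubly bonded to N3, which in turn holds an amino group. Read in a row, the chain is C6, C2, C1, N3.

The product is `C=[C:6](O)[N:3](N)[C:1](O)=[C:2]=C`. Here C6 sits on N3, with its hydroxyl group and its methylene group unchanged. Two events carry that move. C6-N3 forms. C6-C2 breaks. The skeleton in between adjusts in the drawing as well: C1-C2 rises to a double bond, and C1-N3 drops to a single bond. C2 then has a double bond on each side, so an allene unit stands at that end of the product. The four reacting atoms, C6, C2, C1 and N3, form a ring of four atoms at the transition state.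

That leaves three questions. How high is the climb? Where on the path does the transition state lie? And do the forming bond and the breaking bond change as a pair, or one after the other?

Two conventions are needed for what follows. For the energies, barriers are counted from the minimum at the reactant end of the path; unless something else is named they are given in electronic energy, in the gas phase, at B3LYP-D3(BJ)/def2-SVP. For the bonds, bond orders are Wiberg bond orders in the IAO basis.

Now walk along the path and keep an eye on C6 and on its two partners. A good place for a look is partway up the hill, where the thing to check is how close the nitrogen has come and how firmly the old carbon partner is still held: 26% into the stretch of the path in which the bonds change, the electronic energy at B3LYP-D3(BJ)/def2-SVP in the gas phase stands at 68.2 kcal/mol above the minimum at the reactant end of the path; C6-N3 is 1.86 Å long (bond order 0.30), C6-C2 is 1.60 Å long (0.90).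

The next thing to find is the top. In the calculation, the transition state comes at 52% of the stretch of the path in which the bonds change. The height of that summit comes out as a barrier of 80.5 kcal/mol in electronic energy above the minimum at the reactant end of the path at B3LYP-D3(BJ)/def2-SVP in the gas phase. Single-point energies on the same geometries give a barrier of 81.4 kcal/mol in electronic energy above the minimum at the reactant end of the path at ωB97M-V/def2-TZVP//B3LYP-D3(BJ)/def2-SVP in the gas phase.

Then the question of sequence, which asks about the whole path and can be put directly. As for the two bonds at C6, along the path C6-N3 changes before C6-C2.

What remains is the far side of the hill. There the points of interest are the same two distances as on the way up, now with the amino-bearing nitrogen as the partner that holds C6, and with the energy counted from the same starting minimum. Close to the end, 98% into the stretch of the path in which the bonds change, the electronic energy at B3LYP-D3(BJ)/def2-SVP in the gas phase stands at 52.6 kcal/mol above the minimum at the reactant end of the path; C6-N3 is 1.44 Å long (bond order 0.96), C6-C2 is 2.57 Å long (0.02).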